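Start with the drawing, and read the groups. The step is `Br[C:3]#[N+:9][O-:1].c1coc([C:6]2=[CH:4]CCCC2)n1>>Br[C:3]1=[N:9][O:1][C@:6]2(c3ncco3)CCCC[C@H:4]12`. One partner is `[O-:1][N+:9]#[C:3]Br`. Bromine sits directly on C3. C3 is joined to N9 by a triple bond, and N9 is joined to O1. N9 carries a formal plus charge and O1 a formal minus charge. C3 and O1 are the two ends of this partner, with N9 between them.

The other partner is `[CH:4]1=[C:6](c2ncco2)CCCC1`, a cyclohexene ring. Its double bond runs between C4 and C6. C4 carries one hydrogen. C6 carries the oxazole ring, joined through the ring carbon that lies between the ring oxygen and the ring nitrogen. The two ends of that double bond differ: one has a hydrogen, the other a ring substituent.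

Now I compare the two sides. In the product C3 is bonded to C4, and O1 is bonded to C6. C3-C4 forms. O1-C6 forms. That makes two new bonds. C3, N9, O1, C6 and C4 stand in one ring of five atoms, fused to the old carbon ring at C4 and C6. C4-C6 drops to a single bond. C3 and N9 are drawn with a double bond on the product side. Bromine stays on C3, and the oxazole ring stays on C6. Nothing leaves.

As drawn, from left to right, this step is a 1,3-dipolar cycloaddition of a nitrile oxide to an alkene.

Two things stay open, and I take them in turn. I fix the ground for the numbers: unless something else is named, barriers are counted from the complex of the two partners and given in electronic energy, in the gas phase, at B3LYP-D3(BJ)/def2-SVP. Bond orders are Wiberg bond orders in the IAO basis.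

Where does the transition state lie? 23% of the stretch of the path in which the bonds change lies before the transition state. Judged by how far the bond changes have come at the transition state, 23% on average (under 40% early, over 60% late), the transition state is early; the per cent of the stretch says where it lies on the way, which is another measure.

Now I check the two forming bonds, C3-C4 and O1-C6. 24% into the stretch of the path in which the bonds change, the electronic energy at B3LYP-D3(BJ)/def2-SVP in the gas phase stands at 12.2 kcal/mol above the complex of the two partners; C3-C4 is 2.18 Å long (bond order 0.31), O1-C6 is 2.51 Å long (0.15). The calculation finds a barrier of 12.2 kcal/mol at B3LYP-D3(BJ)/def2-SVP in the gas phase, in electronic energy, above the complex of the two partners. Beside it stands a barrier of 16.2 kcal/mol at ωB97M-V/def2-TZVP//B3LYP-D3(BJ)/def2-SVP in the gas phase, in electronic energy, above the complex of the two partners.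

Do C3-C4 and O1-C6 change together or one after the other? Along the path O1-C6 lags behind C3-C4. C3-C4 reaches half of its change at 35% of the stretch of the path in which the bonds change, and O1-C6 reaches half of its change at 61% of that stretch. The path runs in one stage.

I stay with C3-C4 and O1-C6 and go on along the path. 99% into the stretch of the path in which the bonds change, the electronic energy at B3LYP-D3(BJ)/def2-SVP in the gas phase stands at 30.2 kcal/mol below the complex of the two partners; C3-C4 is 1.53 Å long (bond order 0.98), O1-C6 is 1.61 Å long (0.80). The path goes on beyond the point at 99% of that stretch: the energy there is still 7.6 kcal/mol above the minimum at the product end of the path. The computed step has a reaction energy of -37.8 kcal/mol at B3LYP-D3(BJ)/def2-SVP in the gas phase, in electronic energy, between the minima at the two ends of the path. On the same geometries the more reliable ωB97M-V/def2-TZVP gives this step a reaction energy of -49.1 kcal/mol.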